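Start with the ring as drawn in `[H]/N=C1\OC[O:7][CH2:1]1`. It has five members: two oxygens, a methylene between them, the carbon that carries the imine nitrogen outside the ring, and C1. C1 is a methylene carbon. On one side it is bonded to the ring oxygen O7, on the other to the imine carbon, and it holds the two hydrogens H1a and H1b.

The step written as `[H]/N=C1\OC[O:7][CH2:1]1>>[H][H].[H]/N=C1\OC[O+:7]=[C-:1]1` takes both of those hydrogens from the same carbon. C1-H1a breaks, C1-H1b breaks, and H1a-H1b forms, so a molecule of dihydrogen leaves. The ring that stays, `[H]/N=C1/[C-:1]=[O+:7]CO1`, is drawn with a negative formal charge on C1 and a positive one on O7, and C1-O7 rises to a double bond. No other atom of the ring takes part in the drawing. At the saddle point the reacting atoms form a ring of three atoms, namely C1, H1a and H1b.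

As somebody who makes compounds and only reads calculations, I ask plain things of such a step. How high is the climb to the saddle point? What does the product pair cost against the starting ring? And how many kilocalories does the answer move when the same structures are handed to another level?

For the bookkeeping, energies are given in electronic energy at B3LYP-D3(BJ)/def2-SVP in the gas phase, unless something else is named, and a barrier is counted from the minimum at the reactant end of the path. The saddle point and the minima on both sides of it were optimised there, and every other level is a single point on those structures.

For the climb, the calculation gives an 87.7 kcal/mol barrier in electronic energy above the minimum at the reactant end of the path at B3LYP-D3(BJ)/def2-SVP in the gas phase. With the dispersion term left out it gives an 88.3 kcal/mol barrier in electronic energy above the minimum at the reactant end of the path at B3LYP/def2-SVP//B3LYP-D3(BJ)/def2-SVP in the gas phase. The next level in line yields a 94.4 kcal/mol barrier in electronic energy above the minimum at the reactant end of the path at M06-2X/def2-TZVP//B3LYP-D3(BJ)/def2-SVP in the gas phase. The fourth level yields a 91.9 kcal/mol barrier in electronic energy above the minimum at the reactant end of the path at ωB97M-V/def2-TZVP//B3LYP-D3(BJ)/def2-SVP in the gas phase.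

Now the cost of the products, in the same order of levels. The calculation gives a 78.1 kcal/mol reaction energy in electronic energy between the minima at the two ends of the path at B3LYP-D3(BJ)/def2-SVP in the gas phase. Next to it stands a 77.6 kcal/mol reaction energy in electronic energy between the minima at the two ends of the path at B3LYP/def2-SVP//B3LYP-D3(BJ)/def2-SVP in the gas phase. Then comes a 78.9 kcal/mol reaction energy in electronic energy between the minima at the two ends of the path at M06-2X/def2-TZVP//B3LYP-D3(BJ)/def2-SVP in the gas phase. The fourth value is a 77.1 kcal/mol reaction energy in electronic energy between the minima at the two ends of the path at ωB97M-V/def2-TZVP//B3LYP-D3(BJ)/def2-SVP in the gas phase.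

That leaves the shifts of the barrier against the level of the geometry. According to the calculation, at B3LYP-D3(BJ)/def2-SVP, in electronic energy, the D3(BJ) dispersion term moves the barrier, counted from the minimum at the reactant end of the path, by 0.6 kcal/mol, which counts as about the same. As for the two single-point levels with their own basis set, going from B3LYP-D3(BJ)/def2-SVP to M06-2X/def2-TZVP//B3LYP-D3(BJ)/def2-SVP, in electronic energy in the gas phase, raises the barrier, counted from the minimum at the reactant end of the path, by 6.7 kcal/mol. Finally, going from B3LYP-D3(BJ)/def2-SVP to ωB97M-V/def2-TZVP//B3LYP-D3(BJ)/def2-SVP, in electronic energy in the gas phase, raises the barrier, counted from the minimum at the reactant end of the path, by 4.2 kcal/mol.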